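`C[C@@H:6]([OH:2])[C@@H:8](O)[O:9]N`

Hydroxyl and aminooxy groups sit on the neighbouring carbons C6 and C8 of the reactant in `C[C@@H:6]([OH:2])[C@@H:8](O)[O:9]N>>C[C@H:6]([O:9]N)[CH:8](O)[OH:2]`. The steps of one class all share one pattern of changing bonds between the same elements; in this step two carbon-oxygen bonds form and two carbon-oxygen bonds break; the members are steps that start from one molecule, taken from two public data sets and computed anew. The class takes in which changing bonds share an atom and leaves out all else in a structure; in size the members go up to 9 non-hydrogen atoms. The reactant has a chain of three carbons: a methyl group, then C6, then C8. C6 carries the methyl group, one hydrogen and the hydroxyl oxygen O2. C8 is bonded directly to C6 and carries one hydrogen, a separate hydroxyl group and O9, and O9 is bonded to the amino nitrogen of the aminooxy group. Reactant and product are both drawn without a ring. The two reacting carbons exchange the oxygens O2 and O9. C6-O2 breaks and C8-O2 forms, which places O2 on C8; C8-O9 breaks and C6-O9 forms, which places O9 on C6. At the saddle point the reacting atoms C6, O2, C8 and O9 form a ring of four atoms. In the product, C6 bears the aminooxy group through the new C6-O9 bond, and C8 bears two hydroxyl groups through the new C8-O2 bond and the hydroxyl group it already held. Electronic energies in the gas phase, barriers from the minimum at the reactant end of the path; both levels on geometries from B3LYP-D3(BJ)/def2-SVP. Between B3LYP-D3(BJ)/def2-SVP and ωB97M-V/def2-TZVP this step's barrier moves by +4.0 kcal/mol: from 76.2 kcal/mol to 80.2 kcal/mol. The 127 steps of its class computed alike show +3.4 kcal/mol in the median for that change, eight of ten between +0.9 kcal/mol and +5.3 kcal/mol: this step lies inside that span. Take the barrier at B3LYP-D3(BJ)/def2-SVP of a next step computed alike and add the median of its class; the barrier at ωB97M-V/def2-TZVP should lie within 2.5 kcal/mol of that: eight of ten or more of the counted steps lay inside. With nothing added this step's barriers at B3LYP-D3(BJ)/def2-SVP and at ωB97M-V/def2-TZVP lie 4.0 kcal/mol apart; adding the median gives 79.6 kcal/mol and leaves 0.6 kcal/mol: within the allowance. This step is itself among the 127 steps counted.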